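`F[Si:1](F)(F)[CH2:7]/[CH:8]=[CH:6]/c1cccnc1>>F[Si:1](F)(F)[C@@H:6](c1cccnc1)[CH:8]=[CH2:7]`

`F[Si:1](F)(F)[CH2:7]/[CH:8]=[CH:6]/Oc1ccccc1>>F[Si:1](F)(F)[C@@H:6](Oc1ccccc1)[CH:8]=[CH2:7]`

The two reactions drawn here belong to one class: read from left to right, each is a 1,3-silyl shift of an allylsilane.

The single change between the two structures is the group on C6: the 3-pyridyl member carries a six-membered pyridine ring joined to C6 through a ring carbon, and the phenoxy member carries an oxygen atom that links C6 to a phenyl ring. The rest of each reactant is the same. A trifluorosilyl group, with silicon as Si1, stands on the methylene carbon C7; C7 is joined by a single bond to C8, and C8 is joined by a double bond to C6. In both reactions Si1-C6 forms and Si1-C7 breaks, so silicon passes from one end of the three-carbon chain to the other. C7-C8 rises to a double bond, and C8-C6 drops to a single bond. The varied group therefore stands directly on a reacting atom, and C6 stays bonded to it from reactant to product. Each product is again an allylsilane. Its C6 bears silicon, one hydrogen, the varied group and C8, and is a stereocentre drawn in one configuration. C8 and C7 form a terminal vinyl group, with C7 as its methylene end.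

No structure is optimised anew in the solvent model: the geometries are the gas-phase ones; the kind of energy and the level stay the same throughout: electronic energy, at B3LYP-D3(BJ)/def2-SVP; the two barriers have the same kind of zero: the reactant at its lowest located minimum; at 1.0 kcal/mol or less a gap counts as too close to call. In the gas phase, the 3-pyridyl member has a barrier of 47.6 kcal/mol and the phenoxy member one of 50.8 kcal/mol: the 3-pyridyl member has the lower barrier, by 3.2 kcal/mol. The 3-pyridyl member comes to a barrier of 46.6 kcal/mol in a conductor-like polarizable continuum model of toluene, the phenoxy member to one of 49.8 kcal/mol: the 3-pyridyl member has the lower barrier, by 3.2 kcal/mol. Between the gas phase and the conductor-like model of toluene the two barriers move by -1.0 kcal/mol (the 3-pyridyl member) and -1.0 kcal/mol (the phenoxy member); the gap, the phenoxy member's barrier less the 3-pyridyl member's, stays at +3.2 kcal/mol: unchanged to the tenth. Over 257 counted pairs, made of 198 reactions of this class, a single barrier moves by a median of 0.6 kcal/mol, the gap of a pair by a median of 0.2 kcal/mol, signs left aside; eight of ten gaps stay within 0.5 kcal/mol; of the 166 pairs whose gap is called in the gas phase, the order in the conductor-like model of toluene is the same in 162, the reverse in none and too close to call in 4; the count takes in this pair too. Turning to a further pair of the class, the estimate of the gap in the conductor-like model of toluene is the gap in the gas phase, to within 0.5 kcal/mol in eight cases of ten; against a gap's 0.2 kcal/mol, a barrier's own median move is 0.6 kcal/mol: twice as much or more; how true the continuum model is lies outside these numbers. For this pair the gap's move is 0.0 kcal/mol: within the 0.5 kcal/mol that covers eight cases of ten; and the order stands: the lower barrier is the 3-pyridyl member's in the gas phase and in the conductor-like model of toluene.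

How often such an estimate holds was counted on some computed cases of the class; for further cases it may hold less often.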